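Notes to self on one step, drawn with its labels: `C[Se@:2]([CH2:3][C:4](C1OCCO1)=[CH2:1])=[O:5]>>C[Se:2][O:5][CH2:1][C:4](C1OCCO1)=[CH2:3]`. Faced with that drawing, the forecaster thought the short tether would already hold O5 close to the alkene end at C1. The forecaster pictured O5 attacking C1 while C3-Se2 let go.

As drawn, from left to right, this step is a [2,3]-sigmatropic rearrangement of an allylic sulfoxide or selenoxide (the Mislow-Evans type).

Reading the drawing slowly helps. On the left, Se2 carries a methyl group, O5 and C3. C3 is joined to C4, and C4 carries the dioxolane ring and a double bond to C1. On the right, C1-O5 is a new bond and C3-Se2 is lost. C4-C3 rises to a double bond, C1-C4 drops to a single bond, and Se2-O5 drops to a single bond. The methyl group stays on Se2, and the dioxolane ring stays on C4. So one bond forms and one bond breaks, and the double bond has moved along the carbon chain.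

Back to the forecaster's line of thought. It reasoned that C3-Se2 would be intrinsically weak and long. The forecaster argued that the selenium lone pair and the polarised selenium-oxygen bond would make O5 strongly nucleophilic. The forecaster judged that the product would trade a dative selenium-oxygen bond for a proper carbon-oxygen single bond and a selenium-oxygen single bond. From that trade the forecaster inferred a saddle point reached early. The dioxolane ring on C4 was thought to be a small perturbation. The forecaster expected a very easy rearrangement. C1-O5 should still be long at the saddle point, well short of a finished carbon-oxygen single bond. C3-Se2 should be stretched only slightly from its normal length. The overall geometry should look like the reactant.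

Now the calculation. There the reacting atoms Se2, O5, C1, C4 and C3 form a ring of five atoms at the transition state. The path runs in one stage.

Next, the height of the climb. Unless the sentence names something else, read every energy as electronic energy at ωB97X-D/def2-TZVP on geometries from B3LYP-D3(BJ)/def2-SVP in the gas phase and every barrier as measured from the minimum at the reactant end of the path. For this selenium compound the calculation gives a barrier that comes to 20.3 kcal/mol above the minimum at the reactant end of the path, in electronic energy at ωB97X-D/def2-TZVP//B3LYP-D3(BJ)/def2-SVP in the gas phase. The blind forecast of 12.0 kcal/mol for the barrier in electronic energy above the minimum at the reactant end of the path at ωB97X-D/def2-TZVP//B3LYP-D3(BJ)/def2-SVP in the gas phase turned out 8.3 kcal/mol too low. The step as a whole comes to a reaction energy of -10.8 kcal/mol between the minima at the two ends of the path, in electronic energy at ωB97X-D/def2-TZVP//B3LYP-D3(BJ)/def2-SVP in the gas phase.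

On to the geometry, beginning at the selenium end of the ring. The carbon-selenium link starts with a C3-Se2 distance of 2.05 Å at the reactant end of the path and reaches a C3-Se2 distance of 2.52 Å at the transition state. The forecast of 2.35 Å for C3-Se2 turned out 0.17 Å too short.

At the oxygen end, the optimised structure has a C1-O5 distance of 2.08 Å, on the way to a C1-O5 distance of 1.42 Å at the product end of the path. The blind forecast of 2.10 Å for C1-O5 at the transition state turned out 0.02 Å too long, which counts as a hit.

Distances are one way of reading the saddle point, and the electrons are another. The bond orders are of Wiberg's kind, in the IAO basis and the charges are IAO charges, at B3LYP-D3(BJ)/def2-SVP. The two bonds that the drawing changes stand at C1-O5 with a bond order of 0.35 at the transition state and C3-Se2 with a bond order of 0.40. The carbon chain shows C4-C3 with a bond order of 1.41 and C1-C4 with a bond order of 1.47. The selenium-oxygen link shows Se2-O5 with a bond order of 1.15.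

For the charges, each atom goes beside its own starting value. On selenium the calculation has Se2 with a charge of 1.09 e at the reactant end of the path and Se2 with a charge of 0.75 e at the transition state. On oxygen the pair is O5 with a charge of -0.88 e at the reactant end of the path and O5 with a charge of -0.72 e at the transition state.

How far along is the saddle point, then? C1-O5 has made 36% of its change in bond order, and C3-Se2 has made 49% of its change in bond order. The two forming and breaking bonds have made 42% of their change in bond order on average, with a synchronicity of 0.84 at the transition state. The blind forecast that the transition state would be early does not hold: this is a central transition state.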